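`Fc1ccc([N:8]=[N+:9]=[N-:3])cc1.C[C:7](C)=[CH2:6]`

The bonds of this reaction change in a ring of five atoms: N8, N9 and N3 of the azide chain, and C6 and C7 of the alkene. The azide is para-fluorophenyl azide, `Fc1ccc([N:8]=[N+:9]=[N-:3])cc1`. Its chain of three nitrogens starts at N8, which is bonded to the aromatic ring, passes through the central N9, which carries a formal positive charge, and ends at the terminal N3, which carries a formal negative charge. The fluorine stands on the ring carbon para to N8. The alkene is isobutene, `C[C:7](C)=[CH2:6]`. Its double bond joins C6, a methylene end with two hydrogens, to C7, which carries two methyl groups and has no hydrogen. Two new bonds form in this reaction. N8-C6 forms between the nitrogen that bears the aromatic ring and the methylene carbon, and N3-C7 forms between the terminal nitrogen and the carbon that bears the methyl groups. In the same step, N8-N9 drops to a single bond and C6-C7 drops to a single bond. The product is a triazoline, `C[C:7]1(C)[N:3]=[N:9][N:8](c2ccc(F)cc2)[CH2:6]1`, drawn with no formal charges. Its ring of five atoms runs from C7 through N3, N9, N8 and C6 and back to C7, and its one double bond lies between N3 and N9. Each group stays on the atom that carried it in the reactants. N8 holds the para-fluorophenyl group, C7 is now a ring carbon with both methyl groups, and C6 is a ring methylene. The fluorine stays para to N8.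
This reaction's class has a card, which rests on 46 reactions of our own computing; each is, as drawn, a 1,3-dipolar cycloaddition of an azide to an alkene, and has a path that joins its two ends; all of them are computed here along the path that bonds the substituted carbon of the alkene to the terminal nitrogen of the azide, and pair an azide with a 1,1-disubstituted alkene. Energies are electronic energies at ωB97M-V/def2-TZVP//B3LYP-D3(BJ)/def2-SVP in the gas phase; a barrier counts from the separated molecules. From 15.7 kcal/mol to 22.0 kcal/mol run the middle eight tenths of the card's barriers; the median of all is 19.2 kcal/mol. With each member left out in turn, the median of the others misses its barrier by 2.5 kcal/mol on the mean and comes within two kcal/mol for 33% of them. Left out in its turn, this reaction is given 19.2 kcal/mol. The barrier from the calculation itself is 21.4 kcal/mol. This barrier lies inside the span in which eight of ten of the card's barriers lie. The estimate came out 2.2 kcal/mol too low, a miss about as large as the card's mean error of 2.5 kcal/mol. At the saddle point, N8-C6: between 2.02 Å and 2.18 Å in eight of ten of the card's reactions, 2.12 Å by the card's estimate, 2.18 Å in the calculation; N3-C7: between 2.14 Å and 2.28 Å in eight of ten of the card's reactions, 2.19 Å by the card's estimate, 2.14 Å in the calculation. Judged by how far the bond changes have come, the transition state is early.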